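Student: In `CO[C:4](=[O:9])[C:8](C)(C)[NH2:7]>>CO[C:4]1([NH2:7])[O:9][C:8]1(C)C`, of the reactant end of the path, the transition state and the product end, where is the oxygen atom of the ester carbonyl group most negative?

Tutor: The reactant as drawn is a methyl ester whose carbonyl carbon is joined to a carbon bearing two methyl groups and an amino group. The product as drawn is a three-membered ring of one oxygen and two carbons. C4-N7 forms, C8-O9 forms, C8-N7 breaks.

Reactant end of the path, transition state, product end: in that order, the labelled atoms' IAO charges, at B3LYP-D3(BJ)/def2-SVP, in e: C4 0.51, 0.51, 0.46; O9 -0.45, -0.65, -0.44; C8 0.11, 0.25, 0.21; N7 -0.55, -0.54, -0.56.

O9 is the carbonyl oxygen of the ester, drawn with a double bond to C4 in the reactant and as the ring oxygen in the product; at the transition state O9 is more negative than at the reactant end of the path, by 0.20 e, and than at the product end, by 0.21 e. C8 is the carbon with the two methyl groups, bonded to the amino nitrogen in the reactant and to the ring oxygen in the product; among the labelled atoms C8 has become more positive by 0.14 e on the way to the transition state, more than any other.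

Once more in the order reactant end of the path, transition state, product end, the bonds that change have these Wiberg orders (IAO basis, at B3LYP-D3(BJ)/def2-SVP): C4-N7 0.01, 0.84, 1.02; C8-O9 0.05, 0.24, 0.87; C8-N7 1.00, 0.31, 0.03; C4-O9 1.80, 1.30, 0.93.

C4-N7 joins the amino nitrogen to the former carbonyl carbon, and C8-O9 closes the ring at the dimethyl carbon; at the transition state C4-N7, which forms, has gone through 82% of its change in bond order, the most among the bonds that form or break, and C8-O9, which forms, through 23%, the least. A synchronicity of 1 would mean that the bonds that form or break (C4-N7, C8-O9 and C8-N7) have all gone through the same share of their change in bond order at the transition state; it is 0.69, and the bonds that only change their order are not counted in it.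

The Wiberg orders of an atom's own changing bonds, summed at the reactant end of the path, then at the transition state, then at the product end: O9 (C8-O9 and C4-O9): 1.85, 1.54, 1.80, with its lowest value at the transition state; C8 (C8-O9 and C8-N7): 1.05, 0.55, 0.90, with its lowest value at the transition state.

Lowest at the transition state, by 0.10 or more against both ends, in 95, neither lowest nor highest by that much in 5, highest in 0: that is how the sum of the orders of an atom's changing bonds stands in every 100 labelled atoms, in the steps computed for this set as this one was, that have two or more such bonds and are more negative at the transition state than at either end of the path; O9 is among the 95 with the lowest sum at the transition state.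

For this passage of the amino group from C8 to C4, the calculation gives a 75.2 kcal/mol barrier in electronic energy above the minimum at the reactant end of the path at ωB97M-V/def2-TZVP//B3LYP-D3(BJ)/def2-SVP in the gas phase.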